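`Br[c:3]1[cH:9][cH:6]o[cH:7]1.O=C1C=CC(=O)[CH:2]=[C:5]1F`

On seeing the structures, the forecaster pictured a cycloaddition in which the furan ring would supply four carbon atoms and the fluorine-bearing double bond of the quinone would supply two. Two new bonds are drawn in the product: C6-C5 forms and C7-C2 forms, and with them an oxygen-bridged bicycle is joined to what remains of the quinone ring. C5 carries the fluorine atom and C3 carries the bromine atom, next to C7.

The forecaster reasoned that the fluorine atom would make approach to C5 the harder one, and, mistakenly, that its lone pairs would push the electrophilic character of the double bond toward C2, when in fact they push electron density toward that carbon. It reasoned further that the bromine atom on C3 would feed some electron density into the neighbouring C7, so that C7 should be the more nucleophilic of the two furan ends. The forecaster concluded that both effects would point the same way. One new bond was therefore expected to be clearly shorter than the other at the saddle point, with the bond at the fluorinated carbon expected to be the stretched one.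

For the barrier, the forecaster thought that the quinone would be a reactive partner, made still more so by fluorine. The furan was thought to be a reluctant diene, which would have to give up part of the stabilisation of its ring. The forecaster assumed that the reaction would release only a little energy, and that this would keep the saddle point from lying close to the reactants. A position in the middle of the path was what it expected.

Before the calculated values come the names of the two molecules: partner A is `Br[c:3]1[cH:9][cH:6]o[cH:7]1`, which bears C3, C6, C7 and C9, and partner B is `O=C1C=CC(=O)[C:5](F)=[CH:2]1`, which bears C2 and C5. The reacting atoms form a ring of six atoms at the transition state, and its shape is endo. The vibrational analysis identifies this structure by a single imaginary frequency of 552i cm-1. The geometry at the fluorinated carbon comes next. The optimised saddle point has a C6-C5 distance of 2.05 Å at the transition state. For this bond, the forecast of 2.45 Å for C6-C5 is 0.40 Å longer than the calculated value. The other new bond lies on the side of the bromine atom, and there the calculation finds a C7-C2 distance of 2.07 Å. The forecast of 2.15 Å for C7-C2 is 0.08 Å longer than the calculated value and counts as a hit. Set side by side, C6-C5 at the transition state, 2.05 Å, and C7-C2, 2.07 Å, are about the same.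

Lengths tell only part of how much bonding is present, and bond orders tell the rest; the bond orders are of Wiberg's kind, in the IAO basis, at B3LYP-D3(BJ)/def2-SVP. In these terms C6-C5 stands at 48% of its change in bond order at the transition state, and C7-C2 stands at 50% of its change in bond order. The measure that gathers all six changing bonds is a synchronicity of 0.98 at the transition state. Along the whole route the path runs in one stage, and along the path C7-C2 and C6-C5 change together. The question of where the saddle point lies can now be taken up with the mean of the two: the two forming bonds have made 49% of their change in bond order on average at the transition state. As to its place on the path, the blind forecast that the transition state would be central holds: the saddle point is central.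

The height of the saddle point is the remaining item. On the convention of the energies: what follows is electronic energy at ωB97M-V/def2-TZVP on geometries from B3LYP-D3(BJ)/def2-SVP in the gas phase wherever nothing else is named, with each barrier counted from the separated molecules. The split of the barrier into its parts is available at the level of the geometry, where the 26.5 kcal/mol of electronic energy to distort partner A, the 17.3 kcal/mol of electronic energy to distort partner B and the electronic interaction energy of -29.2 kcal/mol between them add up to the barrier of 14.6 kcal/mol in electronic energy above the separated molecules at B3LYP-D3(BJ)/def2-SVP in the gas phase. On the product side the computed result is a reaction energy of -12.7 kcal/mol in electronic energy between the separate, relaxed molecules of the two sides at ωB97M-V/def2-TZVP//B3LYP-D3(BJ)/def2-SVP in the gas phase. The climb itself comes out as a barrier of 16.7 kcal/mol in electronic energy above the separated molecules at ωB97M-V/def2-TZVP//B3LYP-D3(BJ)/def2-SVP in the gas phase. Against that value, the blind forecast of 14.0 kcal/mol for the barrier in electronic energy above the separated molecules at ωB97M-V/def2-TZVP//B3LYP-D3(BJ)/def2-SVP in the gas phase lies 2.7 kcal/mol under the calculated value.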